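Given `C[C:3](C)=[C:9]=O.CC(C(C)C)=[C:6]=[O:5]>>C/C(C(C)C)=[C:6]1\[C:3](C)(C)[C:9](=O)[O:5]1`, with C3-C6 and C9-O5 to be made and the double bonds C3-C9 and C6-O5 to be given up, what happens at each atom, and how far does the barrier depend on the kind of calculation?

As drawn, from left to right, this step is a [2+2] cycloaddition of two ketenes to a 4-alkylidene beta-lactone (the diketene type).

Let us go through the two molecules one at a time. In the left-hand molecule, C3 carries two methyl groups and a double bond to C9, and C9 carries one further double bond, to an unlabelled oxygen. The right-hand molecule centres on C6, which has a double bond to O5 and a double bond to an unlabelled carbon. That unlabelled carbon carries one methyl group and one isopropyl group. Directly on C3 stand two methyl groups; C6 bears no alkyl group of its own, its methyl and isopropyl groups standing one atom away. None of the four labelled atoms carries a hydrogen.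

Each molecule brings two labelled atoms: C3 and C9 from the left, C6 and O5 from the right. Two bonds form, and each joins one molecule to the other: C3-C6 links carbon to carbon, and C9-O5 links carbon to oxygen. C3-C9 drops to a single bond, and C6-O5 drops to a single bond.

New in the product is a four-membered ring of C3, C9, O5 and C6: C3 now bears four carbons, O5 links C6 to C9, C9 keeps its carbonyl oxygen, and C6 keeps its double bond outside the ring.

Gas phase, electronic energies, barriers from the separated molecules; the geometries come from B3LYP-D3(BJ)/def2-SVP. This step's barrier reads 29.5 kcal/mol at B3LYP/def2-SVP and 21.8 kcal/mol at B3LYP-D3(BJ)/def2-SVP, a move by -7.7 kcal/mol. That move has a median of -6.1 kcal/mol in its class (266 steps computed alike) and runs from -7.6 kcal/mol to -4.8 kcal/mol in eight of ten: this step lies under the lower end of that span. Add the class's median to a barrier at B3LYP/def2-SVP: in eight of ten or more of these steps the sum lay within 1.5 kcal/mol of the barrier at B3LYP-D3(BJ)/def2-SVP; on a next step of the class allow for as much. For this step the sum is 23.4 kcal/mol and the barrier at B3LYP-D3(BJ)/def2-SVP 21.8 kcal/mol: 1.6 kcal/mol apart, outside the allowance.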